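`C=C[N:9]=[N+:3]=[N-:5].CO[C:2](C)=[CH2:4]>>C=C[N:9]1[N:3]=[N:5][C@@:2](C)(OC)[CH2:4]1`

`C=C[N:9]=[N+:3]=[N-:5].COC[C:2](C)=[CH2:4]>>C=C[N:9]1[N:3]=[N:5][C@@:2](C)(COC)[CH2:4]1`

As drawn, from left to right, either reaction is a 1,3-dipolar cycloaddition of an azide to an alkene.

The single change between the two structures lies on C2 of the alkene: the methoxy member has a methoxy group there, attached through its oxygen, and the methoxymethyl member has a methoxymethyl group, attached through its methylene carbon. The azide is the same molecule in both reactions, vinyl azide, a chain of three nitrogens in which N9 bears the vinyl group, N3 is the central atom with a formal positive charge and N5 is the terminal atom with a formal negative charge. Each alkene has a terminal methylene carbon, C4, double-bonded to C2, and C2 also bears a methyl group. Both reactions form the same two bonds, N9-C4 and N5-C2. The C4-C2 bond drops to a single bond. The N9-N3 bond drops to a single bond. No bond breaks as drawn. The changed group sits on a reacting atom, C2, which gains the bond to N5. Each product is an uncharged five-membered ring of N9, N3, N5, C2 and C4, with the vinyl group on N9 and a double bond between N3 and N5. In this ring, C2 is a stereocentre, and C4 is a methylene carbon between C2 and N9.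

Every barrier below is computed at B3LYP-D3(BJ)/def2-SVP in the gas phase; for either member a barrier is the height above the separated molecules; at 1.0 kcal/mol or less a gap counts as too close to call; the geometries come from B3LYP-D3(BJ)/def2-SVP for both kinds of energy, the harmonic frequencies from the same level; zero-point-corrected means that the zero-point energy of the harmonic vibrations is added to the electronic energy.

In electronic energy one finds a barrier of 20.3 kcal/mol for the methoxy member and of 14.4 kcal/mol for the methoxymethyl member: the methoxymethyl member has the lower barrier, by 5.9 kcal/mol.

In the zero-point-corrected energy, the methoxy member has a barrier of 21.0 kcal/mol and the methoxymethyl member one of 15.3 kcal/mol: the methoxymethyl member has the lower barrier, by 5.7 kcal/mol.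

Going from electronic energy to the zero-point-corrected energy, the barrier of the methoxy member moves by +0.7 kcal/mol, that of the methoxymethyl member by +0.9 kcal/mol; with its sign, as the methoxymethyl member's barrier less the methoxy member's, the gap reads -5.9 kcal/mol and then -5.7 kcal/mol: a move of 0.2 kcal/mol.

Over 837 counted pairs, made of 758 reactions of this class, a single barrier moves by a median of 1.2 kcal/mol, the gap of a pair by a median of 0.1 kcal/mol, signs left aside; eight of ten gaps stay within 0.2 kcal/mol; taken over the 487 pairs whose gap is called in electronic energy: the same order in the zero-point-corrected energy in 466, the other order in none, too close to call in 21; the class's count takes in this pair too.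

As for a further pair of this class, carry the gap over from electronic energy to the zero-point-corrected energy unchanged and allow 0.2 kcal/mol, which covers eight cases of ten; a single barrier is another matter: its median move, 1.2 kcal/mol, is at least twice the gap's, 0.1 kcal/mol; how true the harmonic treatment is lies outside these numbers.

Here the gap moves by 0.2 kcal/mol, which is within the allowance of 0.2 kcal/mol; the pair's order holds: the methoxymethyl member has the lower barrier in electronic energy and in the zero-point-corrected energy.

How often such an estimate holds was counted on some computed cases of the class; for further cases it may hold less often.

Outside that comparison, on the same geometries, the more reliable ωB97M-V/def2-TZVP gives electronic barriers of 27.7 kcal/mol for the methoxy member and 21.2 kcal/mol for the methoxymethyl member.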